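Student: Which bonds change when this sulfur compound comes apart into two molecules, and what stands on each side?

Tutor: Start with the drawing, `C1CC([S@:4]([S:5][CH3:6])=[O:3])C1>>[CH2:6]=[S:5].C1CC([S:4][OH:3])C1`, where a cyclobutyl ring sits on S4 and a methyl group sits on S5, with H6 as one of the three hydrogens on its carbon, C6. The step drawn here, read from left to right, is a syn elimination of a thiosulfinate over five centres, giving a thiocarbonyl compound and a sulfenic acid. The one reactant, `[CH3:6][S:5][S@:4](=[O:3])C1CCC1`, has its two sulfur atoms joined by S5-S4, and O3 stands on S4 by a double bond. S4 is drawn with a defined configuration here. The product side holds two molecules. `[CH2:6]=[S:5]` is the thiocarbonyl compound, made of C6, S5 and two hydrogens. `[OH:3][S:4]C1CCC1` is the sulfenic acid, made of the cyclobutyl ring, S4, O3 and H6, and its S4 is drawn with no defined configuration. One bond forms, H6-O3, and two break, H6-C6 and S5-S4. C6-S5 rises to a double bond. S4-O3 drops to a single bond.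

Each reaction energy is the difference between the separate, relaxed molecules of the two sides: what the product side has, less what the reactant side has; a single level serves throughout, B3LYP-D3(BJ)/def2-SVP in the gas phase, for geometries and harmonic frequencies too; the class is one in which one molecule becomes two; free energies are for ideal gases at 298.15 K, each species at 1 atm. This step has an electronic reaction energy of 22.5 kcal/mol; in free energy it stands at 8.6 kcal/mol: a correction of -13.9 kcal/mol. By itself the entropy term is -11.7 kcal/mol: each of the two products has translation and rotation of its own, where the one reactant had a single share; the remaining -2.2 kcal/mol of the correction comes from zero-point energy and thermal enthalpy. Across all classes, over 8,144 computed steps in which one molecule becomes two (none larger than 24 non-hydrogen atoms), the median of the corrections is -15.1 kcal/mol and four in five fall between -17.1 kcal/mol and -13.3 kcal/mol; without a class to go by, the estimate is the electronic reaction energy less 15.1 kcal/mol, give or take 2.0 kcal/mol. That margin comes from the steps counted, most of which lose a small molecule, and does not hold for every class: many steps that split a molecule take off about 18 kcal/mol. The 83 steps counted for this class have their median correction at -14.2 kcal/mol, and four in five of the corrections lie between -15.4 kcal/mol and -13.5 kcal/mol; the step told here stands inside that range. With the class known, take 14.2 kcal/mol off a further step's electronic reaction energy to get the one in free energy, with a margin of 1.2 kcal/mol (how far that range reaches from its median); such a margin covers the correction alone and says nothing of how accurate either reaction energy is. For this step the count of molecules alone leads to 7.4 kcal/mol, the calculation to 8.6 kcal/mol: a gap of 1.2 kcal/mol, inside the count's margin of 2.0 kcal/mol. With the class known, 22.5 kcal/mol less 14.2 kcal/mol comes to 8.3 kcal/mol, which leaves 0.3 kcal/mol to the computed 8.6 kcal/mol, inside the class's margin of 1.2 kcal/mol; on this step the class's rule is the closer of the two.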